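A: Take the changing bonds first. `[Rh+2:5]<-1<-2<-3<-4(<-[c]5([c-]1([c]2(C)[c]4(C)[c]35C)C)C)([O:3]C(=[O:6])C)<-[n:1]1c(-c2[cH:4]c(F)ccc2)nc(c2cc(OC)c(cc12)OC)O>>[Rh+2:5]<-1<-2<-3<-4<-5([c:4]6c(cccc6-c6[n:1]1c1c(cc(c(c1)OC)OC)c(O)n6)F)(<-[c-]1(C)[c]5([c]2(C)[c]3([c]41C)C)C)<-[O:3]=C([OH:6])C`

B: In the drawing Rh5-C4 and H4-O6 form while C4-H4 breaks.

A: The step is a carbon-hydrogen cleavage at rhodium in which a bound carboxylate takes the hydrogen.

B: Where do the shapes and energies come from?

A: The origin of energies and structures is OrbMol v2, a neural network potential.

B: How do I read the marks around the metal?

A: An arrow marks a ligand atom that lends electrons to the metal, and neighbouring carbons with arrows are held side-on as one unit.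

B: What sits on Rh5, then?

A: The ligands on Rh5 at the start include pentamethylcyclopentadienyl and acetate. The acetate sits through O3 alone, and O6 stands free at its far end. N1 is the third contact. It belongs to a six-membered ring fused to a benzene ring with two methoxy groups. The carbon beside N1 carries a fluorophenyl ring, and C4 lies on that ring, between the carbon with fluorine and the carbon joined to the heterocycle.

B: What happened to the acetate before this point?

A: Opening the carboxylate chelate comes before this step and is not in the barrier.

B: Does the start hold a contact that the drawing leaves out?

A: At the start C4 touches Rh5, though no bond is drawn.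

B: After the step, Rh5, N1, C4 and the two carbons linking N1 to C4 form a five-membered ring, and acetic acid stays on the metal through O3. How does the new bond arrive?

A: Rh5-C4 is 2.53 Å before the step, 2.22 Å at the saddle and 2.04 Å after the step. Before the step C4-H4 is 1.10 Å, at the saddle point 1.31 Å.

B: And the hydrogen on its way to O6?

A: H4-O6 runs from 1.34 Å at the saddle to 0.98 Å after the step. The angle C4-H4-O6 measures 168° in the transition structure.

B: What do the other contacts on Rh5 do?

A: Rh5-O3 is 2.05 Å before the step, 2.10 Å at the transition state and 2.18 Å after the step. Rh5-N1 moves from 2.14 Å through 2.13 Å in the transition structure to 2.12 Å.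

B: And the angles at the metal?

A: At the saddle point the angle N1-Rh5-C4 is 76°, after the step 78°. At the transition state the angle O3-Rh5-C4 comes to 100°.

B: Were the energies used as they came?

A: OrbMol v2 approximates ωB97M-V/def2-TZVPD; a small network trained at this level on similar steps corrected its electronic energies.

B: Where does the scale begin?

A: Energies are gas-phase electronic energy, measured from the starting form.

B: The path then makes a climb of 4.7 kcal/mol to the saddle point.

A: The path started from a single starting conformer.

B: And the far side?

A: The step ends 11.1 kcal/mol below its start. The ledger ends with 15.8 kcal/mol for the reverse step.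

B: What does that scale leave aside?

A: Electronic energies contain no zero-point energy, while a hydrogen moves in this step.

B: What total charge does the model carry?

A: The complex is a cation with one charge, treated without a counterion.

B: And the neighbouring steps?

A: The earlier and later steps of the cycle were not calculated.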